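`CC[C:6](=[O:2])/[CH:5]=[C:8](/C)[O:9][C:7](=O)c1ccc(Cl)cc1>>CC/[C:6]([O:2][C:7](=O)c1ccc(Cl)cc1)=[CH:5]/[C:8](C)=[O:9]`

`CC[C:6](=[O:2])/[CH:5]=[C:8](/C)[O:9][C:7](=O)c1ncco1>>CC/[C:6]([O:2][C:7](=O)c1ncco1)=[CH:5]/[C:8](C)=[O:9]`

Each of the two reactions drawn here, read from left to right, is a 1,5-shift of an acyl group between the two oxygens of an enol ester of a 1,3-dicarbonyl compound.

What stays the same in both reactions is the chain of O2, C6, C5, C8 and O9, with the acyl carbon C7 attached at its end. In each reactant C6 is a ketone carbon: it bears an ethyl group and is double-bonded to O2. C6 is joined to C5, a carbon carrying one hydrogen, and C5 is double-bonded to C8, which bears a methyl group and O9. O9 is the ester oxygen, singly bonded to C7, and C7 keeps its own doubly bonded oxygen on both sides of the arrow. In both reactions the bond O2-C7 forms and the bond O9-C7 breaks. Within the chain, C6-C5 rises to a double bond and C8-O9 rises to a double bond; O2-C6 drops to a single bond and C5-C8 drops to a single bond.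

The one group that is changed sits directly on C7, an atom that gains one bond and loses another. In the 4-chlorophenyl member it is a six-membered carbon ring with chlorine para to the point of attachment. In the oxazol-2-yl member it is a five-membered ring holding one oxygen and one nitrogen, attached through the ring carbon between them.

Each product is an isomer of its reactant: the acyl group stands on O2, C6 is an enol carbon bearing the ethyl group, and C8 is a ketone carbon bearing the methyl group and double-bonded to O9.

The two barriers have the same kind of zero: the reactant at its lowest located minimum; one set of geometries, from the gas phase, serves both media; two barriers that lie 1.0 kcal/mol or less apart count as too close to call; the kind of energy and the level stay the same throughout: electronic energy, at B3LYP-D3(BJ)/def2-SVP.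

In the gas phase one finds a barrier of 15.4 kcal/mol for the 4-chlorophenyl member and of 14.4 kcal/mol for the oxazol-2-yl member, a gap of 1.0 kcal/mol: too close to call.

The 4-chlorophenyl member comes to a barrier of 15.4 kcal/mol in a conductor-like polarizable continuum model of toluene, the oxazol-2-yl member to one of 14.3 kcal/mol: the two lie 1.1 kcal/mol apart, and the oxazol-2-yl member has the lower barrier.

The barriers move by 0.0 kcal/mol for the 4-chlorophenyl member and by -0.1 kcal/mol for the oxazol-2-yl member between the gas phase and the conductor-like model of toluene; the gap, the oxazol-2-yl member's barrier less the 4-chlorophenyl member's, goes from -1.0 kcal/mol to -1.1 kcal/mol: a move of 0.1 kcal/mol.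

For the 311 pairs counted in this class, which 235 reactions make up, a barrier's move has a median size of 0.3 kcal/mol, a gap's move one of 0.2 kcal/mol, and eight of ten gaps move by no more than 0.5 kcal/mol; taken over the 175 pairs whose gap is called in the gas phase: the same order in the conductor-like model of toluene in 158, the other order in none, too close to call in 17; this pair is among those counted.

If a further pair of this class is in question, what the gap is in the gas phase serves as the estimate in the conductor-like model of toluene, and eight of ten stay within 0.5 kcal/mol of that; against a gap's 0.2 kcal/mol, a barrier's own median move is 0.3 kcal/mol: more, but not twice as much; these numbers leave aside how near the continuum model comes to the truth.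

Worked on this pair: a move of 0.1 kcal/mol, within the allowance of 0.5 kcal/mol; in the gas phase the two are too close to call; in the conductor-like model of toluene the oxazol-2-yl member has the lower barrier.

How often such an estimate holds was counted on some computed cases of the class; for further cases it may hold less often.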